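At the reactant end of the path the two partners share no bond yet. The step as drawn is `C/[N:5]=[N+:9](\C)[N-:4]C.C/[CH:3]=[CH:8]\C>>C[N:5]1[N:9](C)[N:4](C)[C@H:8](C)[C@@H:3]1C`. As drawn, from left to right, this step is a 1,3-dipolar cycloaddition of an azimine to an alkene.

On the left stands `C/[N:5]=[N+:9](\C)[N-:4]C`, a chain of three nitrogens, N5, N9 and N4, each with a methyl group. N9 in the middle carries the positive formal charge and N4 the negative one. Its partner `C/[CH:3]=[CH:8]\C` has a double bond between C3 and C8, with a methyl group and a hydrogen on each of the two carbons. On the right stands `C[C@@H:8]1[C@H:3](C)[N:5](C)[N:9](C)[N:4]1C`, a five-membered ring made of N5, N9, N4, C8 and C3. The formal charges are gone on that side, and all three nitrogens are neutral. Reading the two sides against each other, two bonds form: N5-C3 and N4-C8. C3-C8 drops to a single bond, and N5-N9 drops to a single bond as well. N9 makes no bond to carbon and stays between N5 and N4 in the ring. Every methyl group stays on the atom that carries it on the left. The path followed here runs through the endo transition state.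

Two conventions for what comes next: barriers are counted from the complex of the two partners; unless something else is named they are given in electronic energy, in the gas phase, at B3LYP-D3(BJ)/def2-SVP. Also, by bond order is meant the Wiberg bond order in the IAO basis, by charge the IAO charge.

Start with the gaps between N5 and C3 and between N4 and C8. Here, 1% into the stretch of the path in which the bonds change, the electronic energy at B3LYP-D3(BJ)/def2-SVP in the gas phase stands at 4.6 kcal/mol above the complex of the two partners; N5-C3 is 2.70 Å long (bond order 0.06), N4-C8 is 2.70 Å long (0.06).

How high is the barrier on this path? The calculation finds a 14.8 kcal/mol barrier in electronic energy above the complex of the two partners at B3LYP-D3(BJ)/def2-SVP in the gas phase. Beside it stands a 19.2 kcal/mol barrier in electronic energy above the complex of the two partners at ωB97M-V/def2-TZVP//B3LYP-D3(BJ)/def2-SVP in the gas phase.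

And where on the way does the transition state lie? In the computed path, the transition state lies at 53% of the stretch of the path in which the bonds change. Another way to place it looks at the two new bonds: the two forming bonds have made 41% of their change in bond order at the transition state, on average: by that measure (under 40% early, over 60% late) it is central; where it lies on the way, in per cent of the stretch, is another measure.

Do N5-C3 and N4-C8 change one after the other, or together? In the calculation, along the path N5-C3 and N4-C8 change together. Over its full length, the path has a single stage.

On the other side of the transition state, look again at N5-C3 and N4-C8. Here, 74% into the stretch of the path in which the bonds change, the electronic energy at B3LYP-D3(BJ)/def2-SVP in the gas phase stands at 7.2 kcal/mol above the complex of the two partners; N5-C3 is 1.87 Å long (bond order 0.70), N4-C8 is 1.87 Å long (0.70). In energy terms, the point at 74% of that stretch is not the path's end: its energy stands 33.1 kcal/mol above the minimum at the product end of the path. The step as a whole comes to a -25.9 kcal/mol reaction energy in electronic energy between the minima at the two ends of the path at B3LYP-D3(BJ)/def2-SVP in the gas phase.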